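Start with the groups you can read off the drawing: `CC(C)(C)/[CH:1]=[CH:4]\[CH2:3][B:2](C)C>>CC(C)(C)[C@H:1]([B:2](C)C)[CH:4]=[CH2:3]`. The step drawn here, read from left to right, is a 1,3-borotropic shift of an allylboron compound. What sits at the reacting atoms on the left? C1 carries a tert-butyl group and one hydrogen, and a double bond joins it to C4, which carries one hydrogen of its own. The double bond is drawn cis, with the tert-butyl group and C3 on the same side. C3 is a methylene carbon, bonded to C4 and to B2. And B2? It is a boron atom with two methyl groups, and C3 is its third partner. You are looking at a dimethylboryl group on one end of a three-carbon chain, C3, C4 and C1, in an allylboron compound. What do you find on the right? The new bond is B2-C1, and B2-C3 is gone: boron passes from C3 to C1. C3-C4 rises to a double bond, and C4-C1 drops to a single bond. The product is a terminal alkene with C3 as its methylene end. Its C1 is a stereocentre, bearing hydrogen, the tert-butyl group, the dimethylboryl group and the vinyl group, and it is drawn as one enantiomer. The energies are electronic, in the gas phase; one set of geometries, optimised at B3LYP-D3(BJ)/def2-SVP, serves both levels; reaction energies are differences between the reactant and the product, each at its lowest located minimum. This step's reaction energy reads 2.9 kcal/mol at B3LYP/def2-SVP and 1.4 kcal/mol at B3LYP-D3(BJ)/def2-SVP: a shift of -1.5 kcal/mol. In this class, with 211 steps counted, the shift has its median at -1.9 kcal/mol; -2.9 kcal/mol to -0.8 kcal/mol holds eight of ten; this step, one of those counted, lies inside that span. For a further step of this class, take 1.9 kcal/mol off its reaction energy at B3LYP/def2-SVP to estimate the one at B3LYP-D3(BJ)/def2-SVP; 1.1 kcal/mol is the margin, as far as that span reaches from the median; what the margin covers is the shift's spread among the counted steps, not the error of either level. For this step the rule yields 2.9 kcal/mol less 1.9 kcal/mol, that is 1.0 kcal/mol; at B3LYP-D3(BJ)/def2-SVP the calculation gives 1.4 kcal/mol; the two values lie 0.4 kcal/mol apart, inside the margin.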